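Look at what you find on the reacting atoms: a methylene end on a cumulated carbon that also carries an imine nitrogen in one molecule, and a formyl group and a methyl group on the same nitrogen in the other: `N=[C:5]=[CH2:3].O=C[NH:1][CH3:6]>>[H]/N=[CH:5]\[CH3:3].O=C[N:1]=[CH2:6]`. Two carbon-hydrogen bonds form, a carbon-hydrogen bond breaks, a hydrogen-nitrogen bond breaks, a carbon-nitrogen single bond becomes a double bond and a carbon-carbon double bond becomes a single bond: this step and the other members of its class, steps that start from two molecules, taken from a public data set and computed anew, share this pattern of bonds. Of a structure only the changing bonds, and which of them have an atom in common, decide on membership; 10 non-hydrogen atoms is the largest member's size.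

What are the two molecules? One is a ketenimine, a chain of three heavy atoms joined by two double bonds: C3 is the methylene end, C5 is the central carbon, and the nitrogen at the other end carries one hydrogen. The other is a formamide: N1 bears the formyl group, the methyl carbon C6 and the hydrogen H1. Where do the hydrogens travel? H1 leaves N1 and lands on C5, and H6, one of the three hydrogens of C6, leaves C6 and lands on C3. At the saddle point, C3, C5, H1, N1, C6 and H6 make up a ring of six atoms. What is new in the products? C3-C5 drops to a single bond, with C3 now a methyl group and C5 now bearing the former H1. C6-N1 rises to a double bond, with C6 now a methylene end on N1.

Geometries from B3LYP-D3(BJ)/def2-SVP; on them electronic energies in the gas phase, barriers from the separated molecules. From M06-2X/def2-TZVP to ωB97M-V/def2-TZVP this step's barrier goes from 65.4 kcal/mol to 65.8 kcal/mol: by +0.4 kcal/mol. Of its class 62 steps are computed alike: for them that move has a median of +0.6 kcal/mol, and eight of ten lie between -0.1 kcal/mol and +1.1 kcal/mol: this step lies inside that span. Here the allowance outweighs the class's median move, +0.6 kcal/mol; what carries over to a next step computed alike is the barrier at M06-2X/def2-TZVP plus the class's median, with an allowance of 0.7 kcal/mol, as an estimate of the barrier at ωB97M-V/def2-TZVP: of the steps counted, eight of ten or more bear that out. If nothing is added, this step's barrier at M06-2X/def2-TZVP is 0.4 kcal/mol off the one at ωB97M-V/def2-TZVP; with the median added the sum reads 66.0 kcal/mol and misses by 0.2 kcal/mol: within the allowance. This step is one of the 62 steps counted.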